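Read the reacting atoms in `Fc1ccc([N:8]=[N+:7]=[N-:2])cc1.C=CC(=O)[CH:9]=[CH2:4]>>C=CC(=O)[C@H:9]1[N:8](c2ccc(F)cc2)[N:7]=[N:2][CH2:4]1` one molecule at a time. N8 of the azide bears the phenyl ring with its fluorine, N7 is the central nitrogen, and N2 stands at the open end of the chain. In the other molecule, C9 holds the carbonyl group, whose carbon also carries a second vinyl group, and C4 is a methylene end.

What has to change? Two bonds form, N8-C9 and N2-C4, and a ring of five atoms closes from N8, N7, N2, C4 and C9. C9-C4 drops to a single bond, and N8-N7 drops to a single bond as well. The step drawn here, read from left to right, is a 1,3-dipolar cycloaddition of an azide to an alkene.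

What shape does the calculation give the saddle point? It is s-trans: the carbonyl group on C9 has its oxygen on the side of its bond to C9 away from the double bond C9-C4.

How high is the climb to that saddle point, and is one number enough to describe it? For everything that comes next, the setting, unless another is named: electronic energy, ωB97M-V/def2-TZVP//B3LYP-D3(BJ)/def2-SVP, the gas phase, with a barrier measured from the separated molecules. The saddle point then stands at a 16.1 kcal/mol barrier at ωB97M-V/def2-TZVP//B3LYP-D3(BJ)/def2-SVP in the gas phase, in electronic energy, above the separated molecules.

What do other levels make of the same geometries? Level after level on the same structures (the saddle point and the minima on both sides, from B3LYP-D3(BJ)/def2-SVP), the barrier in electronic energy above the separated molecules in the gas phase reads 9.9 kcal/mol at B3LYP-D3(BJ)/def2-SVP, 7.9 kcal/mol at B3LYP-D3(BJ)/6-31G(d), 14.9 kcal/mol at M06-2X/6-311+G(d,p), 9.7 kcal/mol at PBE0-D3(BJ)/def2-SVP and 16.1 kcal/mol at ωB97M-V/def2-TZVP.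

How does each of these stand against the level of the geometries themselves? Take the level that keeps the functional of the geometry. With B3LYP-D3(BJ)/def2-SVP as the reference, B3LYP-D3(BJ)/6-31G(d)//B3LYP-D3(BJ)/def2-SVP gives a barrier, counted from the separated molecules, that is 2.0 kcal/mol lower, in electronic energy in the gas phase. A different functional on a different basis set comes next. With B3LYP-D3(BJ)/def2-SVP as the reference, M06-2X/6-311+G(d,p)//B3LYP-D3(BJ)/def2-SVP gives a barrier, counted from the separated molecules, that is 5.0 kcal/mol higher, in electronic energy in the gas phase. The third level shares the basis set of the geometry. With B3LYP-D3(BJ)/def2-SVP as the reference, PBE0-D3(BJ)/def2-SVP//B3LYP-D3(BJ)/def2-SVP moves the barrier, counted from the separated molecules, by no more than 0.2 kcal/mol, in electronic energy in the gas phase: the two values count as about the same.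

Where does the step lead? The ring closure comes with a -19.9 kcal/mol reaction energy at B3LYP-D3(BJ)/def2-SVP in the gas phase, in electronic energy, between the minima at the two ends of the path. The same closure carries a -24.6 kcal/mol reaction energy at ωB97M-V/def2-TZVP//B3LYP-D3(BJ)/def2-SVP in the gas phase, in electronic energy, between the minima at the two ends of the path.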